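`O=[c:1]1[o:5][c:8](-c2ccccc2Cl)[n:9][s:4]1>>O=[C:1]=[O:5].Clc1ccccc1[C:8]#[N+:9][S-:4]`

`CC[c:8]1[n:9][s:4][c:1](=O)[o:5]1>>CC[C:8]#[N+:9][S-:4].O=[C:1]=[O:5]`

The two reactions drawn here belong to one class: read from left to right, each is a loss of carbon dioxide from a 1,3,4-oxathiazol-2-one to a nitrile sulfide.

The single change between the two structures is the group on C8: the 2-chlorophenyl member carries a benzene ring there, with chlorine on the ring carbon next to the point of attachment, and the ethyl member carries a two-carbon chain. Each reactant holds a five-membered ring made of two carbons, one oxygen, one nitrogen and one sulfur. Going round it, C1 bears the carbonyl oxygen and is bonded to O5 and S4; O5 is bonded to C8, C8 to N9, and N9 to S4. In both members two bonds break, C8-O5 and S4-C1, and no new bond forms between separate atoms. C1-O5 rises to a double bond, and C8-N9 is drawn as a triple bond in the product. The changed group sits directly on C8, one of the atoms that loses a ring bond, and it stays on that atom. The products are carbon dioxide, made of C1, O5 and the carbonyl oxygen, and an open chain running from the group through C8 and N9 to S4, with a formal positive charge on N9 and a formal negative charge on S4.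

Every barrier below is computed at B3LYP-D3(BJ)/def2-SVP in the gas phase; the two barriers have one kind of zero: the reactant at its lowest located minimum; two barriers that lie 1.0 kcal/mol or less apart count as too close to call; no structure is optimised anew for the other kind of energy: geometries and harmonic frequencies are those of B3LYP-D3(BJ)/def2-SVP; a zero-point-corrected energy holds the electronic energy and the zero-point energy of the harmonic vibrations. In electronic energy the barrier is 31.0 kcal/mol for the 2-chlorophenyl member and 32.6 kcal/mol for the ethyl member: the two lie 1.6 kcal/mol apart, and the 2-chlorophenyl member has the lower barrier. The 2-chlorophenyl member's barrier stands at 29.0 kcal/mol and the ethyl member's at 30.4 kcal/mol in the zero-point-corrected energy, a gap of 1.4 kcal/mol with the 2-chlorophenyl member as the lower. Between electronic energy and the zero-point-corrected energy the two barriers move by -2.0 kcal/mol (the 2-chlorophenyl member) and -2.2 kcal/mol (the ethyl member); the gap, the ethyl member's barrier less the 2-chlorophenyl member's, goes from +1.6 kcal/mol to +1.4 kcal/mol: a move of 0.2 kcal/mol. With 189 pairs of 157 reactions of this class counted, a gap moves by 0.1 kcal/mol in the median where a barrier moves by 2.1 kcal/mol (sizes alone), and by 0.1 kcal/mol or less in eight pairs of ten; the order that is called in electronic energy, in 73 pairs, stands in the zero-point-corrected energy in 69, is turned round in none and is too close to call in 4; this pair is among those counted. As for a further pair of this class, the estimate of the gap in the zero-point-corrected energy is the gap in electronic energy, to within 0.1 kcal/mol in eight cases of ten; the barriers themselves move at least twice as far: 2.1 kcal/mol in the median against 0.1 kcal/mol; how true the harmonic treatment is lies outside these numbers. For this pair the gap's move is 0.2 kcal/mol: beyond the 0.1 kcal/mol of eight in ten; the order of the two holds, with the 2-chlorophenyl member the lower in electronic energy as in the zero-point-corrected energy.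

How often such an estimate holds was counted on some computed cases of the class; for further cases it may hold less often.

Outside that comparison, on the same geometries, the more reliable ωB97M-V/def2-TZVP gives electronic barriers of 38.3 kcal/mol for the 2-chlorophenyl member and 39.0 kcal/mol for the ethyl member.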